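`COC(OC)/[N:2]=[CH:1]/[CH:9]=[N+:8]=[N-:6]`

One bond has to be made, N2-N6, and none has to break: `COC(OC)/[N:2]=[CH:1]/[CH:9]=[N+:8]=[N-:6]>>COC(OC)[n:2]1[cH:1][cH:9][n:8][n:6]1`. A sceptic takes even that from the drawing and checks it atom by atom. N2 carries the dimethoxymethyl group and a double bond to C1. C1 is joined to C9. C9 carries the chain of N8 and N6, with the positive formal charge on N8 and the negative formal charge on N6. So the reactant holds an open chain of five atoms, N2, C1, C9, N8 and N6, with N2 and N6 as its two ends. The product holds a five-membered ring of three nitrogen atoms and two carbon atoms, and the dimethoxymethyl group sits on one of those nitrogen atoms. The two methoxy groups stand on the same carbon, outside the ring, in both structures. As drawn, from left to right, this step is a ring closure of an alpha-diazoimine to a 1,2,3-triazole.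

The terms come before the numbers: barriers are counted from the minimum at the reactant end of the path; unless something else is named they are given in electronic energy, in the gas phase, at B3LYP-D3(BJ)/def2-SVP. Bond orders are Wiberg bond orders in the IAO basis. Three matters stay open: how high the barrier is, where the transition state lies, and how far N2-N6 has come there. The atoms to watch are N2 and N6. How far apart do they stand near the start of the stretch in which the bonds change, and at what energy? 1% into the stretch of the path in which the bonds change, the electronic energy at B3LYP-D3(BJ)/def2-SVP in the gas phase stands at 5.8 kcal/mol above the minimum at the reactant end of the path; N2-N6 is 2.61 Å long (bond order 0.13).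

Where does the transition state lie? The transition state comes at 35% of the stretch of the path in which the bonds change. How long is N2-N6 at that spot, and what is its bond order? 35% into the stretch of the path in which the bonds change, the electronic energy at B3LYP-D3(BJ)/def2-SVP in the gas phase stands at 8.0 kcal/mol above the minimum at the reactant end of the path; N2-N6 is 2.21 Å long (bond order 0.35). How high is the barrier, and how does it read at a second level? The calculation finds an 8.0 kcal/mol barrier in electronic energy above the minimum at the reactant end of the path at B3LYP-D3(BJ)/def2-SVP in the gas phase. Right beside it stands a 9.7 kcal/mol barrier in electronic energy above the minimum at the reactant end of the path at ωB97M-V/def2-TZVP//B3LYP-D3(BJ)/def2-SVP in the gas phase. How far has the bond change come at that saddle point, and does that make it early or late? Judged by how far the bond change has come at the transition state, 24% (under 40% early, over 60% late), the transition state is early; the per cent of the stretch says where it lies on the way, which is another measure. And where along the stretch does N2-N6 reach the middle of its change? N2-N6 is half changed at 62% of the stretch of the path in which the bonds change. Along the path the bonds change in one stage.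

Back to N2 and N6: what remains between them further along? 74% into the stretch of the path in which the bonds change, the electronic energy at B3LYP-D3(BJ)/def2-SVP in the gas phase stands at 2.2 kcal/mol above the minimum at the reactant end of the path; N2-N6 is 1.74 Å long (bond order 0.82). At 74% of that stretch the path is not yet at its end: the energy there lies 20.8 kcal/mol above the minimum at the product end of the path. The calculation gives a reaction energy of -18.6 kcal/mol in electronic energy between the minima at the two ends of the path at B3LYP-D3(BJ)/def2-SVP in the gas phase.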